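`CC(C)C1([S@H+:9][Si-:2](C)C)CC1`

Two methyl groups sit on the silicon atom Si2, and the sulfur atom S9 carries the hydrogen H9 and a carbon of a cyclopropane ring. That ring carbon also bears an isopropyl group. The reaction as drawn is `CC(C)C1([S@H+:9][Si-:2](C)C)CC1>>CC(C)C1([S:9][SiH:2](C)C)CC1`.

The step drawn here, read from left to right, is a shift of a hydrogen from sulfur to silicon in the Lewis adduct of a silylene with a single thiol molecule, the second half of the insertion into the S-H bond, computed in the gas phase.

What stands on the left? A single molecule, `CC(C)C1([SH+:9][Si-:2](C)C)CC1`. A single bond joins S9 to Si2, and the drawing places a formal positive charge on S9 and a formal negative charge on Si2. S9 has three bonds here, one of them to H9. Si2 also has three bonds, and none of them is to hydrogen.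

What stands on the right? Again a single molecule, `CC(C)C1([S:9][SiH:2](C)C)CC1`. Its drawing has no formal charge on any atom. S9 now has two bonds and Si2 has four.

Which bonds differ between the two sides? The drawing has two changes, both at the same hydrogen. Si2-H9 forms, a new bond on the product side. S9-H9 breaks, and that bond is gone from the product side. H9 therefore ends on the silicon atom, next to the two methyl groups.

Energies, geometries and harmonic frequencies alike come from B3LYP-D3(BJ)/def2-SVP, gas phase; the class is one in which one molecule becomes another; for both reaction energies the reactant side's energy is taken off the product side's: a difference between the reactant and the product, each at its lowest located minimum; the free energies refer to 298.15 K and to ideal gases at 1 atm each; by the entropy term is meant minus the temperature times the step's change of entropy: plus where entropy falls, minus where it rises.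

In electronic energy the reaction energy is -52.3 kcal/mol, in free energy -50.0 kcal/mol: this step's correction comes to +2.3 kcal/mol.

The entropy term alone comes to +1.7 kcal/mol: as many molecules leave as entered, and what changes is mostly vibration; the remaining +0.6 kcal/mol of the correction comes from zero-point energy and thermal enthalpy.

Over all 17,607 computed steps in which one molecule becomes another, whatever their class, none larger than 26 non-hydrogen atoms, the corrections have +0.1 kcal/mol as their median, and four in five of them lie from -1.6 kcal/mol to +3.1 kcal/mol; for a step whose class is not counted, that gives the rule by the count of molecules: the electronic reaction energy as it stands, margin 3.0 kcal/mol.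

Taken by itself, this class has 141 counted steps with a median correction of +1.3 kcal/mol, and +0.5 kcal/mol to +2.2 kcal/mol holds four in five; this step's own correction lies over that range.

Knowing the class sharpens the estimate: add 1.3 kcal/mol to the electronic reaction energy of a further step to reach the one in free energy, margin 0.9 kcal/mol, which is that range's greatest distance from the median and holds at least four in five of the counted corrections; neither margin says how accurate a reaction energy is at this level: each measures the spread of the correction; this class's margin exceeds half of its median correction (0.9 kcal/mol against 1.3 kcal/mol): four in five counted steps are corrected the same way, by anything from +0.5 kcal/mol to +2.2 kcal/mol, so the class's rule gives the sign rather than the amount.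

On this step the rule by the count of molecules adds nothing: -52.3 kcal/mol against -50.0 kcal/mol computed, 2.3 kcal/mol apart, inside the count's margin of 3.0 kcal/mol.

With the class's median instead, -52.3 kcal/mol plus 1.3 kcal/mol makes -51.0 kcal/mol, 1.0 kcal/mol away from the computed -50.0 kcal/mol, outside the class's margin of 0.9 kcal/mol; on this step the class's rule is the closer of the two.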